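`COC(=O)C[C@:2]1([C:7](C)=O)[CH:4]=[CH:5][CH:9]=[CH:3]1`

Where along its path does the saddle point of the step below lie, and how does that place stand among the steps of its class?

The ring carbon C2 of the reactant `COC(=O)C[C@:2]1([C:7](C)=O)[CH:4]=[CH:5][CH:9]=[CH:3]1` carries two groups outside the ring: an acetyl group, joined through its carbonyl carbon C7, and a methylene group that links C2 to a methyl ester. C2 carries no hydrogen. Its two ring neighbours, C3 and C4, each carry one hydrogen. C3 is double-bonded to C9, and C4 is double-bonded to C5. The ring atoms C5 and C9 also carry one hydrogen each, and a single bond joins them. The product is `COC(=O)C[C:2]1=[CH:3][CH:9]=[CH:5][C@@H:4]1[C:7](C)=O`. In it, C4 carries the acetyl group beside its hydrogen, and the methylene group with the ester is the one substituent on C2. Both molecules contain a five-membered carbon ring with two double bonds.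

The step drawn here, read from left to right, is a [1,5]-sigmatropic shift of an acyl group around a cyclopentadiene ring.

The acetyl group is the part that travels: C7 passes from C2 to the neighbouring ring atom C4, and it keeps its methyl group and its oxygen. One bond forms and one bond breaks. The new bond is C7-C4. The bond that breaks is C7-C2. The ring double bonds change places as well. C2-C3 rises to a double bond. C5-C9 also rises to a double bond. C4-C5 drops to a single bond. C9-C3 drops to a single bond as well. The ring atoms stay joined in the same sequence, and C3, C5 and C9 keep their hydrogens. C4 ends as a saturated ring carbon with four different substituents: its hydrogen, the acetyl group, C2 and C5. C2 ends as a doubly bonded ring carbon that bears the methylene group. The ester group stands one carbon away from C2, and it takes part in none of these bond changes.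

Counted from the minimum at the reactant end of the path, the energies are electronic, at B3LYP-D3(BJ)/def2-SVP in the gas phase; how far a bond has come is measured by the share made of its change in Wiberg bond order from end to end of the path. This step's barrier is 20.3 kcal/mol and its reaction energy -1.3 kcal/mol. At the saddle point C7-C4 measures 1.92 Å (bond order 0.43) and C7-C2 measures 1.93 Å (bond order 0.40). The 97 steps of its class, computed alike, have a median of 50% for how far the two forming and breaking bonds have come at the saddle point, and eight of ten lie between 48% and 52%; here it is 50% on the mean: this step lies inside that span. Cut in two at their median reaction energy, -1.7 kcal/mol, these steps stand so: the half with the lower reaction energies has its saddle points at a median of 49%, the other half at 50%: within a point of each other: in this class the two halves do not part; this step is of the half with the higher reaction energies. Three classes, computed alike and ordered by their median reaction energies, each with that median and, behind it, the median of how far the bonds have come at its saddle points: an epoxidation of an alkene by a peracid (the Prilezhaev reaction), 176 steps: -53.6 kcal/mol, 27%; a 6 pi electrocyclic ring closure, 174 steps: -22.7 kcal/mol, 40%; this step's class, 97 steps: -1.7 kcal/mol, 50%. On a next step of this step's class allow for 2 points to either side of the class's median: eight of ten or more of its steps lie within that.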